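`C[C:3]#[N+:4][O-:2].COC[C:6]#[CH:8]>>COC[c:6]1[c:3](C)[n:4][o:2][cH:8]1`

`Fc1ccccc1[C:3]#[N+:4][O-:2].COC[C:6]#[CH:8]>>COC[c:6]1[c:3](-c2ccccc2F)[n:4][o:2][cH:8]1`

Taken from left to right as drawn, each of the two reactions is a 1,3-dipolar cycloaddition of a nitrile oxide to an alkyne.

The single change between the two structures lies on C3: the methyl member carries a methyl group there, the 2-fluorophenyl member a 2-fluorophenyl group. On the left-hand side of each reaction stand two molecules. One is the nitrile oxide, a chain of three atoms with C3 triply bonded to N4 and N4 singly bonded to O2, with a formal positive charge on N4 and a formal negative charge on O2. The other, identical in both members, is the terminal alkyne, with C6 triply bonded to C8; C8 bears a hydrogen and C6 a methoxymethyl group. On the right-hand side of each reaction stands one molecule, built around a five-membered ring of O2, N4, C3, C6 and C8. Two bonds are new there, C3-C6 and O2-C8, and they close that ring. The triple bonds C3-N4 and C6-C8 are gone as triple bonds, each pair of atoms being joined by a ring bond on the right-hand side, and the formal charges on N4 and O2 are gone too. The changed group sits directly on C3 on both sides, an atom whose bonds change: on the left-hand side at the carbon end of the nitrile oxide, on the right-hand side on the ring carbon between N4 and C6. In the 2-fluorophenyl member the fluorine stands further off, on the benzene carbon next to the one bonded to C3.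

Which member has the lower, that is the more negative, reaction energy is said only for differences above 1.0 kcal/mol; the four reaction energies are computed at B3LYP-D3(BJ)/def2-SVP for the gas phase; a reaction energy is, for both members, the difference between the separate, relaxed molecules of the two sides, left-hand side subtracted from right-hand side; the structures of reactants and products were optimised once, at B3LYP-D3(BJ)/def2-SVP, and their harmonic frequencies come from that level too; free energy is meant at 298.15 K, with each molecule as an ideal gas at 1 atm; both reactions join two molecules into one; the entropy lost with the free motion of two molecules enters only the free energy, with a plus sign.

The methyl member's reaction energy in electronic energy amounts to -82.2 kcal/mol, the 2-fluorophenyl member's to -81.8 kcal/mol: too close to call, the difference being 0.4 kcal/mol.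

The reaction energies in free energy are -64.7 kcal/mol (the methyl member) and -62.7 kcal/mol (the 2-fluorophenyl member): the methyl member is lower in reaction energy by 2.0 kcal/mol.

The 2-fluorophenyl member's reaction energy less the methyl member's equals the energy of an exchange on paper, in which the 2-fluorophenyl member's reaction runs forwards and the methyl member's backwards.

The shifts from electronic energy to free energy are +17.5 kcal/mol (the methyl member) and +19.1 kcal/mol (the 2-fluorophenyl member); the difference reads +0.4 kcal/mol in electronic energy and +2.0 kcal/mol in free energy and so changes by 1.6 kcal/mol.

For 101 counted pairs from 82 reactions of the class, by size, reaction energies shift by 17.8 kcal/mol in the median and differences change by 0.8 kcal/mol; eight in ten differences change by no more than 1.6 kcal/mol; ranking is possible in electronic energy for 61 pairs: in free energy the ranking comes out the same in 52, opposite in none, too close to call in 9; this pair is one of the pairs counted for the class.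

If a pair is a new one of this class, take the difference in free energy to be its value in electronic energy: within 1.6 kcal/mol of that value eight times out of ten; the lower member stays the lower in 52 of 61 pairs that can be ranked; single reaction energies are shifted at least twice as much, 17.8 kcal/mol against 0.8 kcal/mol in the median; what is measured is the change of the kind of energy, not the error of the harmonic treatment.

The rule, applied to this pair, misses by 1.6 kcal/mol, within the 1.6 kcal/mol allowed; in electronic energy no lower member can be named, while in free energy the methyl member lies lower.

How often such an estimate holds was counted on some computed cases of the class; for further cases it may hold less often.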